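`C[c:7]1[n:5][n:6](-c2cccc(Cl)c2)[c:2](=O)[o:1]1`

Start with what you can see in the drawing. C7 carries a methyl group and is joined to N5 and O1. N6 carries the chlorophenyl ring and sits next to N5. C2 carries the oxygen of the carbonyl group and lies between O1 and N6. All of these atoms belong to one five-membered ring. Here is the step: `C[c:7]1[n:5][n:6](-c2cccc(Cl)c2)[c:2](=O)[o:1]1>>C[C:7]#[N+:5][N-:6]c1cccc(Cl)c1.O=[C:2]=[O:1]`. As drawn, from left to right, this step is a loss of carbon dioxide from a 1,3,4-oxadiazol-2(3H)-one to a nitrile imine. Which bonds have to go? Two ring bonds break as drawn, C7-O1 and N6-C2.

What would you expect from these structures alone? The forecaster reasoned that bond breaking would have to pay for the barrier. It argued that only the multiple bonds of the two fragments would give anything back. Now take the two bonds in turn. The forecaster judged N6-C2 to be an amide-type bond with partial double-bond character that should resist stretching. It reasoned that C7 would be stabilised by the methyl group and by growing nitrilium character toward N5 as C7-O1 stretched. The forecaster expected C7-O1 to stretch first and N6-C2 to break afterward. It pictured the path in two stages through one transition state. The forecaster concluded that the transition state should be late, since the fragments would gain stability only when both were fully formed.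

Now to the calculation. Barriers are counted from the minimum at the reactant end of the path; unless something else is named they are given in electronic energy, in the gas phase, at B3LYP-D3(BJ)/def2-SVP. For the bonds, the bond orders are of Wiberg's kind, in the IAO basis. Look at C7-O1 and N6-C2 here: 49% into the stretch of the path in which the bonds change, the electronic energy at B3LYP-D3(BJ)/def2-SVP in the gas phase stands at 53.4 kcal/mol above the minimum at the reactant end of the path; C7-O1 is 2.21 Å long (bond order 0.21), N6-C2 is 1.72 Å long (0.59).

Where does the transition state lie? The transition state comes at 54% of the stretch of the path in which the bonds change, and at the transition state, C7-O1 is further along than N6-C2.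

How high is the barrier? The calculation gives a 59.4 kcal/mol barrier in electronic energy above the minimum at the reactant end of the path at ωB97M-V/def2-TZVP//B3LYP-D3(BJ)/def2-SVP in the gas phase. The path itself carries a 53.8 kcal/mol barrier in electronic energy above the minimum at the reactant end of the path at B3LYP-D3(BJ)/def2-SVP in the gas phase. The blind forecast of 38.0 kcal/mol for the barrier in electronic energy above the minimum at the reactant end of the path at B3LYP-D3(BJ)/def2-SVP in the gas phase was 15.8 kcal/mol too low.

How far have the bond changes come at the transition state? The blind forecast that the transition state would be late holds: judged by how far the bond changes have come at the transition state, 70% on average (under 40% early, over 60% late), the transition state is late; the per cent of the stretch says where it lies on the way, which is another measure.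

Do C7-O1 and N6-C2 change together or one after the other? The blind forecast that C7-O1 would change before N6-C2 along the path has the numbers leaning in its favour: they put C7-O1 ahead, though not by enough on every measure for a firm call.

And the shape of the path? The forecast that the path would run in two stages does not hold: the path has a single stage.

Now look again at C7-O1 and N6-C2: 96% into the stretch of the path in which the bonds change, the electronic energy at B3LYP-D3(BJ)/def2-SVP in the gas phase stands at 45.4 kcal/mol above the minimum at the reactant end of the path; C7-O1 is 2.73 Å long (bond order 0.01), N6-C2 is 2.22 Å long (0.14).

The point at 96% of that stretch is not the path's end: its energy stands 7.9 kcal/mol above the minimum at the product end of the path. The calculation finds a 37.5 kcal/mol reaction energy in electronic energy between the minima at the two ends of the path at B3LYP-D3(BJ)/def2-SVP in the gas phase.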